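The bonds to be made and broken are named by the labels of this drawing: `[N-:8]=[N+:1]=[O:3].CC[C:4]#[C:7]C(C)=O>>CC[c:4]1[o:3][n:1][n:8][c:7]1C(C)=O`. As drawn, from left to right, this step is a 1,3-dipolar cycloaddition of nitrous oxide to an alkyne. The reactant side holds two molecules. Nitrous oxide is an open chain of three atoms, with N1 in the middle between N8 and O3; N1 carries a formal positive charge and N8 a formal negative charge, while O3 carries none. The alkyne is a chain of six carbons with its triple bond between C4 and C7, an ethyl group on C4 and an acetyl group on C7. The product side holds one molecule, a five-membered ring of C4, O3, N1, N8 and C7 that has no formal charge on any atom. Two bonds are new there. O3-C4 joins the oxygen end of the chain to the carbon bearing the ethyl group, and N8-C7 joins the nitrogen end to the carbon bearing the acetyl group. No bond between the labelled atoms is gone outright, but two of them are drawn with a lower multiplicity on the product side. O3-N1, a double bond in nitrous oxide, drops to a single bond. C4-C7, the triple bond of the alkyne, drops to a double bond in the ring. A reaction energy here is the product side's energy less the reactant side's, taken between the separate, relaxed molecules of the two sides; the level is B3LYP-D3(BJ)/def2-SVP in the gas phase, for geometries and harmonic frequencies too; throughout this class two molecules become one; each species counts as an ideal gas at 1 atm, 298.15 K. The electronic reaction energy of this step, -50.7 kcal/mol, becomes -34.7 kcal/mol in free energy: the correction amounts to +16.0 kcal/mol. By itself the entropy term is +14.1 kcal/mol: of two molecules' translation and rotation only one molecule's is left in the product; the rest of the correction, +1.9 kcal/mol, is zero-point energy and thermal enthalpy. Leaving the class aside and counting all 22,021 computed steps in which two molecules become one, none larger than 28 non-hydrogen atoms, the median of the corrections is +18.1 kcal/mol and four in five fall between +16.1 kcal/mol and +19.7 kcal/mol; for a step whose class is not counted, that gives: electronic reaction energy plus 18.1 kcal/mol, margin 2.0 kcal/mol. The margin is too narrow for some kinds of joining, though, whose correction is only about 15 kcal/mol. Set apart as this class, 56 counted steps show a median correction of +15.6 kcal/mol, with +14.5 kcal/mol to +16.6 kcal/mol for four in five; the step told here stands inside that range. To estimate the reaction energy in free energy of a further step of this class, add 15.6 kcal/mol to its electronic reaction energy and allow 1.1 kcal/mol, that range's farthest reach from its median; what the margin covers is the correction's spread, not the error of a reaction energy. For this step the count of molecules alone leads to -32.6 kcal/mol, the calculation to -34.7 kcal/mol: a gap of 2.1 kcal/mol, outside the count's margin of 2.0 kcal/mol. By the class's rule the estimate is -50.7 kcal/mol plus 15.6 kcal/mol, or -35.1 kcal/mol: a gap of 0.4 kcal/mol to the computed -34.7 kcal/mol, inside that rule's margin of 1.1 kcal/mol; the nearer estimate is the class's.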